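Start with what is drawn. The first partner is `C/[CH:2]=[N+:8](/C)[O-:4]`, a small dipole of three reacting atoms: C2, N8 and O4. C2 carries a methyl group and one hydrogen, N8 carries a methyl group and the formal positive charge, and O4 carries the formal negative charge and nothing else. The second partner is `C1[CH:9]=[CH:3]1`, a three-membered carbon ring with a double bond between C9 and C3 and a methylene group bridging these two carbons. C9 and C3 each bear one hydrogen, and the two ends of the alkene are alike, so there is only one way to pair up the ends of the two molecules.

The bonds that must change can be read from the product. C2-C9 forms and O4-C3 forms. C2-N8 drops to a single bond, and C9-C3 drops to a single bond. The result is a five-membered ring holding oxygen next to nitrogen, fused to the three-membered ring that came in with the alkene. The whole event, written for one of the two paths, is `C/[CH:2]=[N+:8](/C)[O-:4].C1[CH:9]=[CH:3]1>>C[C@@H:2]1[N:8](C)[O:4][C@H:3]2C[C@@H:9]12`.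

Where is the fork? Both paths make and change exactly the same bonds. They differ in the configuration at C2 relative to the two ring-fusion carbons. The endo path ends at `C[C@H]1[C@@H]2C[C@@H]2ON1C`, and the exo path ends at `C[C@@H]1[C@@H]2C[C@@H]2ON1C`. In each path the reacting atoms form a ring of five atoms at the transition state.

A forecaster who saw only the structures weighed the two approaches against each other. The forecaster reasoned that the methylene bridge would offer no stabilising overlap with the dipole and would act only as a space-filling group. It reasoned, mistakenly, that in the endo approach the hydrogens of the bridge would be pushed toward the methyl group on C2, and that this contact would tighten as the new carbon-carbon bond shortened; in fact it is the exo approach that puts the bridge on the same side as that methyl group. By the same mistake, in the exo approach the bridge was expected to face only the hydrogen on C2 and open space near the oxygen. The methyl group on nitrogen was thought to make no difference between the two. The forecaster expected that the exo path would have the lower barrier.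

One convention comes before any energy: unless something else is named, an energy here is an electronic energy at ωB97M-V/def2-TZVP on geometries from B3LYP-D3(BJ)/def2-SVP in the gas phase, and a barrier is counted from the separated molecules. On the two barriers, the blind forecast that the exo path would have the lower barrier does not hold: the barrier in electronic energy above the separated molecules at ωB97M-V/def2-TZVP//B3LYP-D3(BJ)/def2-SVP in the gas phase on the exo path, 9.5 kcal/mol, and that on the endo path, 9.4 kcal/mol, are about the same.

The gap can be put as a single figure as well: the barrier in electronic energy above the separated molecules at ωB97M-V/def2-TZVP//B3LYP-D3(BJ)/def2-SVP in the gas phase of the endo path and that of the exo path lie 0.1 kcal/mol apart, which counts as about the same. As for the choice between the two products, the endo path and the exo path lie too close to name a winner.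

What do the two transition states look like from the inside? A word on the yardstick is needed here: by bond order is meant the Wiberg bond order in the IAO basis, at B3LYP-D3(BJ)/def2-SVP. Taking the endo path, C2-C9 and O4-C3 are about equally far along at the endo transition state. Turning to its rival, at the exo transition state, C2-C9 and O4-C3 are about equally far along. On the position along the way from starting molecules to product, the transition state is early in both paths. Set side by side, the two paths are about the same in the mean share of their change in bond order that the two forming bonds have made, the share of its change in bond order that C2-C9 has made, the share of its change in bond order that O4-C3 has made and the synchronicity, all at the transition state.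

How does the comparison stand when the energies are taken at the level used for the geometries themselves? There, the barrier in electronic energy above the separated molecules at B3LYP-D3(BJ)/def2-SVP in the gas phase on the exo path, 4.3 kcal/mol, and that on the endo path, 4.3 kcal/mol, are about the same.

That leaves the product side, where the two diastereomers can be told apart in energy: the reaction energy in electronic energy between the separate, relaxed molecules of the two sides at ωB97M-V/def2-TZVP//B3LYP-D3(BJ)/def2-SVP in the gas phase on the endo path, -55.3 kcal/mol, is higher than that on the exo path, -56.6 kcal/mol.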